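`N#Cc1cc([C:4](C2CC2)=[O:5])n2ccccc12.[RuH:3]<-1<-2<-3<-4<-5<-6(<-[c]7([cH]1[cH]5[c]2(C)[cH]4[cH]73)C(C)C)[O]CC[NH:1]6C`

Next to the metal Ru3 sit a hydrogen, H3, a ring with a methyl and an isopropyl group, and a nitrogen, N1, which bears H1 and a methyl group, while an ethylene bridge ties N1 to an oxygen on Ru3. You asked what this complex does to the ketone drawn with it, and the step reads: `N#Cc1cc([C:4](C2CC2)=[O:5])n2ccccc12.[RuH:3]<-1<-2<-3<-4<-5<-6(<-[c]7([cH]1[cH]5[c]2(C)[cH]4[cH]73)C(C)C)[O]CC[NH:1]6C>>N#Cc1cc([C@H:4](C2CC2)[OH:5])n2ccccc12.[Ru:3]1<-2<-3<-4<-5<-6(<-[c]7([cH]2[cH]3[c]4([cH]5[cH]67)C(C)C)C)[O]CC[N:1]1C`. Arrows mark atoms through which ligands lend electrons to the metal, and neighbouring carbons with arrows are held side-on as one unit. A neural network potential named OrbMol v2 supplied coordinates and energies. In the starting complex Ru3 carries cymene and an amino alkoxide. The partner is a ketone: C4 bonds to O5, to a cyclopropyl ring and to a fused aromatic ring system that carries a nitrile group. What happens here is a transfer of two hydrogens, one from ruthenium and one from nitrogen, to a carbonyl group. By the drawing, C4-H3 and O5-H1 form while Ru3-H3 and N1-H1 break. In the drawn product C4 carries O5, the former H3 and its ring groups, with a set configuration, O5 carries the former H1, and the metal keeps the ring ligand, N1 and the oxygen of the bridge.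

The drawing leaves some things open, and I will put them as questions. Do the partners drift apart at either end of the step? At the start and at the end the two drawn molecules lie together as one complex. Which way round does the ketone meet the ring ligand on the metal? In the arrangement computed, the aromatic ring on C4 points away from the ring ligand of Ru3. Do H3 and H1 travel in one stretch, or does something stop on the way? The path runs through to the alcohol, and it is less sure that no ion pair, with the hydride alone moved, lies on the way behind a saddle point of its own. How far has each hydrogen travelled at the top of the path? At the transition state the hydride lies nearer to carbon than to the metal but still bridges both, and the proton is on the move.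

Now for the shape at the three points. No bond lengths are given for the start and the end, as too few were checked. Take H3 first: C4-H3 is 1.19 Å at the saddle point, and Ru3-H3 is 2.00 Å at the saddle. Then H1: N1-H1 comes to 1.14 Å at the saddle, and at the transition state O5-H1 is 1.40 Å. Two further bonds complete the core: Ru3-N1 measures 2.11 Å at the saddle, and O5-C4 is 1.33 Å in the transition structure. The angles at H3 and H1 finish the picture: the angle Ru3-H3-C4 measures 152° at the saddle, and at the saddle point the angle N1-H1-O5 comes to 170°.

The energies come last. OrbMol v2 imitates ωB97M-V/def2-TZVPD; a small network taught at this level on like steps corrected the electronic energies. The electronic energies hold no zero-point energy, while a hydrogen moves in this step. Barriers count from the first minimum, as gas-phase electronic energy. The ketone and the complex face a climb of 13.5 kcal/mol to the saddle point. Just one starting arrangement and conformer of the partners was followed. The end lies 3.4 kcal/mol above the start, which leaves a barrier of 10.1 kcal/mol for the way back.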